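Which bonds have to be broken, and which change their order, when the bicyclic molecule in `Fc1ccccc1[C@H:10]1[CH2:5][C@H:8]2[CH:4]=[CH:6][C@@H:3]1[CH:7]=[CH:9]2>>Fc1ccccc1[CH:10]=[CH2:5].[cH:8]1[cH:4][cH:6][cH:3][cH:7][cH:9]1` comes apart into two molecules?

The step drawn here, read from left to right, is a retro-Diels-Alder loss of an alkene from a bicyclooctadiene to an arene.

C8-C5 and C3-C10 break, two bonds in all, and the step makes no bond between atoms that are unbonded in the reactant. Every other change lies in bonds that exist already. C10-C5 rises to a double bond. C8-C4, C8-C9, C6-C3 and C3-C7 gain double-bond character. C4-C6 and C7-C9, drawn as double bonds in the reactant, give up double-bond character.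

The reactant is a bicyclic skeleton of eight carbons with one aryl substituent. C3 and C8 are its two bridgeheads, and each bears one hydrogen. Three two-carbon bridges join them: C4-C6 and C7-C9 are the two alkene bridges, and C10-C5 is the saturated one. Any two of these bridges, with the bridgeheads, make a six-membered ring. C5 is a methylene carbon bonded to C8. C10 is bonded to C3 and bears one hydrogen and the aryl group, a phenyl ring with fluorine on the ring carbon next to the point of attachment. The two breaking bonds therefore differ as drawn: C3-C10 ends at the aryl-bearing carbon, C8-C5 at the methylene carbon. The fluorinated ring itself has no bond on the list of changes. C3, C8 and C10 are drawn as stereocentres.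

New in the products are a vinyl group and a benzene ring. In the alkene, C10 now bears the aryl group and one hydrogen, and C5 is a terminal methylene. The benzene ring consists of C8, C4, C6, C3, C7 and C9, each with one hydrogen.

Both barriers count from the reactant at its lowest located minimum, at B3LYP-D3(BJ)/def2-SVP, with geometries and harmonic frequencies of that level, as an ideal gas at 298.15 K and 1 atm; in this class one molecule passes through the saddle point. The Gibbs free energy of activation is the electronic barrier plus the changes in zero-point energy and thermal enthalpy, plus the entropy term, which is minus the temperature times the change in entropy. The barrier goes from 23.2 kcal/mol in electronic energy to 20.3 kcal/mol in free energy: by -2.9 kcal/mol. By itself the entropy term is -0.8 kcal/mol: on one molecule's way to the saddle point, translation and nearly all rotation stay as they were. Four in five of 113 counted reactions of the class show a correction from -3.4 kcal/mol to -2.7 kcal/mol, median -3.0 kcal/mol; here it lies inside that range. What to try on a further reaction of the class: take off 3.0 kcal/mol, allow a margin of 0.4 kcal/mol; at least four cases in five stayed inside that. Here: 20.2 kcal/mol with the median correction, 20.3 kcal/mol by the calculation: 0.1 kcal/mol apart, inside the margin.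

How often such an estimate holds was counted on some computed cases of the class; for further cases it may hold less often.

This step's electronic barrier is better taken from ωB97M-V/def2-TZVP, which on the same geometries gives 31.5 kcal/mol.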